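What happens between these two molecules, and how far does the barrier of the step depend on the calculation behind it?

Read the groups on the reacting atoms off the drawing: `CO[C:2]#[CH:4].N#CCO[BH:3]OCC#N>>CO/[CH:2]=[CH:4]/[B:3](OCC#N)OCC#N`. The step drawn here, read from left to right, is a hydroboration of an alkyne by a free monomeric borane, boron and hydrogen adding to one side over four centres. The alkyne `CO[C:2]#[CH:4]` has its triple bond between C2 and C4. C2 carries a methoxy group through the oxygen atom, and C4 is the terminal carbon, with one hydrogen of its own. The borane `N#CCO[BH:3]OCC#N` has three neighbours on B3: the hydrogen H3 and two oxygen atoms, each oxygen belonging to a cyanomethoxy group. Between the named atoms, two bonds form, C4-B3 and C2-H3, and one bond breaks, B3-H3. C4-C2 is a triple bond on the left of the arrow and a double bond on the right. In the product `CO/[CH:2]=[CH:4]/[B:3](OCC#N)OCC#N`, C4 bears B3 and its own hydrogen, C2 bears the former H3 and the methoxy group, and B3 bears C4 and the two oxygen atoms.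

Barriers from the separated molecules, in electronic energy, in the gas phase, on geometries optimised at B3LYP-D3(BJ)/def2-SVP. Between B3LYP-D3(BJ)/def2-SVP and B3LYP-D3(BJ)/def2-TZVP this step's barrier moves by +4.7 kcal/mol: from 10.8 kcal/mol to 15.5 kcal/mol. Of its class 126 steps are computed alike: for them that move has a median of +4.9 kcal/mol, and eight of ten lie between +3.5 kcal/mol and +6.2 kcal/mol: this step lies inside that span. For a next step of this class computed alike, add the class's median to its barrier at B3LYP-D3(BJ)/def2-SVP and allow 1.4 kcal/mol either way for the barrier at B3LYP-D3(BJ)/def2-TZVP: of the steps counted, eight of ten or more bear that out. With nothing added this step's barriers at B3LYP-D3(BJ)/def2-SVP and at B3LYP-D3(BJ)/def2-TZVP lie 4.7 kcal/mol apart; with the median added the sum reads 15.7 kcal/mol and misses by 0.2 kcal/mol: within the allowance. This step is one of the 126 steps counted.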